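Which bonds have to be made and broken in `Fc1ccc([NH2+:4][BH3-:7])cc1.C1CC1[N:2]=[CH2:5]>>Fc1ccc([NH:4][BH2:7])cc1.C1CC1[NH:2][CH3:5]`? H4-N2 forms, H7-C5 forms, H4-N4 breaks, B7-H7 breaks. C5-N2 drops to a single bond. Read the left side atom by atom before trusting anything else: N4 carries the fluorophenyl group, H4 and B7, with a formal plus charge, and B7 carries H7, with a formal minus charge. N2 carries the cyclopropyl group and stands in a double bond to C5. So H4 has to pass from one nitrogen to the other, and H7 from boron to carbon.

As drawn, from left to right, this step is a transfer of two hydrogens from an amine borane to an imine.

Two things stay open: how high is the barrier, and how far does that number differ from level to level? What has to be known before either question makes sense? Where the structures come from. The saddle point and the minima on both sides were optimised at B3LYP-D3(BJ)/def2-SVP, and every other level below is a single point on those geometries. Unless the sentence names something else, read every energy as electronic energy at B3LYP-D3(BJ)/def2-SVP in the gas phase and every barrier as measured from the separated molecules.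

How high, then, is the saddle point at the level of its own geometry? The calculation gives a 2.6 kcal/mol barrier above the separated molecules, in electronic energy at B3LYP-D3(BJ)/def2-SVP in the gas phase. And how much energy lies between the two sides? The step has a -34.3 kcal/mol reaction energy between the separate, relaxed molecules of the two sides, in electronic energy at B3LYP-D3(BJ)/def2-SVP in the gas phase.

Is that barrier tied to the basis set? Keep the functional, change the basis set, and ask again. On the same geometries the calculation yields a 7.5 kcal/mol barrier above the separated molecules, in electronic energy at B3LYP-D3(BJ)/def2-TZVP//B3LYP-D3(BJ)/def2-SVP in the gas phase. How far apart are the two barriers? With B3LYP-D3(BJ)/def2-SVP as the reference, B3LYP-D3(BJ)/def2-TZVP//B3LYP-D3(BJ)/def2-SVP gives a barrier, counted from the separated molecules, that is 4.9 kcal/mol higher, in electronic energy in the gas phase. The reaction energy needs the same check: on those geometries the calculation brings a -32.4 kcal/mol reaction energy between the separate, relaxed molecules of the two sides, in electronic energy at B3LYP-D3(BJ)/def2-TZVP//B3LYP-D3(BJ)/def2-SVP in the gas phase.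

The functional is a separate question. Take that basis set and change the functional: what stands at the saddle point now? On the same geometries the calculation returns a 9.8 kcal/mol barrier above the separated molecules, in electronic energy at M06-2X/def2-TZVP//B3LYP-D3(BJ)/def2-SVP in the gas phase. What is the distance from the reference level? With B3LYP-D3(BJ)/def2-SVP as the reference, M06-2X/def2-TZVP//B3LYP-D3(BJ)/def2-SVP gives a barrier, counted from the separated molecules, that is 7.2 kcal/mol higher, in electronic energy in the gas phase. For the two sides, on those geometries, there is a -34.5 kcal/mol reaction energy between the separate, relaxed molecules of the two sides, in electronic energy at M06-2X/def2-TZVP//B3LYP-D3(BJ)/def2-SVP in the gas phase.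

One level remains, a further functional on the basis set of the geometry's own level. What barrier does it give? On the same geometries the calculation delivers a 4.6 kcal/mol barrier above the separated molecules, in electronic energy at ωB97X-D/def2-SVP//B3LYP-D3(BJ)/def2-SVP in the gas phase. Between the two sides, on those geometries, stands a -36.7 kcal/mol reaction energy between the separate, relaxed molecules of the two sides, in electronic energy at ωB97X-D/def2-SVP//B3LYP-D3(BJ)/def2-SVP in the gas phase. With B3LYP-D3(BJ)/def2-SVP as the reference, ωB97X-D/def2-SVP//B3LYP-D3(BJ)/def2-SVP gives a barrier, counted from the separated molecules, that is 2.0 kcal/mol higher, in electronic energy in the gas phase.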